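`O=c1o[cH:2][cH:8][cH:3][c:6]1C(F)(F)F.c1csc([C:5]#[CH:4])c1>>O=C1O[C@H:2]2[CH:8]=[CH:3][C@:6]1(C(F)(F)F)[C:5](c1cccs1)=[CH:4]2`

`O=c1o[cH:2][cH:8][cH:3][c:6]1C(F)(F)F.FC(F)(F)[C:5]#[CH:4]>>O=C1O[C@@H:2]2[CH:8]=[CH:3][C@@:6]1(C(F)(F)F)[C:5](C(F)(F)F)=[CH:4]2`

The pair shown is made of two reactions of a single class: from left to right as drawn, a Diels-Alder reaction of a 2-pyrone with an alkyne each time.

The one change between the two reactions is the group on C5: the 2-thienyl member carries a 2-thienyl group there, the trifluoromethyl member a trifluoromethyl group. On the left-hand side of each reaction stand two molecules: the pyrone, whose ring runs from the carbonyl carbon through the ring oxygen to C2, C8, C3 and C6, with a trifluoromethyl group on C6, and the alkyne, whose triple bond joins C5 to C4, with hydrogen on C4. On the right-hand side stands one bicyclic molecule, in which C2 and C6 are the bridgeheads of three two-atom bridges: C8 and C3, C4 and C5, and the ring oxygen with the carbonyl carbon. The right-hand side has two bonds that the left-hand side lacks, C6-C5 and C2-C4, and no bond is gone between any two atoms. C5-C4 is a double bond on the right-hand side. C3-C8 rises to a double bond, while C6-C3 and C8-C2 each drop to a single bond. The changed group sits on C5 on both sides, directly on an atom whose bonds change. On the left-hand side C5 is an end of the triple bond; on the right-hand side it is bonded to C6 and double-bonded to C4.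

Lower means more negative or less positive, and a lower member is named only where the two differ by more than 1.0 kcal/mol; neither the kind of energy nor the level changes: each number is an electronic reaction energy at B3LYP-D3(BJ)/def2-SVP; reactants and products keep their gas-phase structures, and the solvent model is applied to these in a single-point calculation; either member's reaction energy is a difference between the separate, relaxed molecules of the two sides: right-hand side less left-hand side. The 2-thienyl member has a reaction energy of -34.7 kcal/mol in the gas phase, the trifluoromethyl member one of -39.7 kcal/mol; the difference comes to 5.0 kcal/mol, and the lower value belongs to the trifluoromethyl member. In a conductor-like polarizable continuum model of toluene the 2-thienyl member shows a reaction energy of -33.2 kcal/mol, the trifluoromethyl member one of -38.7 kcal/mol; the two differ by 5.5 kcal/mol, with the trifluoromethyl member the lower. The difference, the trifluoromethyl member's reaction energy less the 2-thienyl member's, is what a formal exchange would cost or give: the trifluoromethyl member's reaction forwards together with the 2-thienyl member's backwards. The shifts from the gas phase to the conductor-like model of toluene are +1.5 kcal/mol (the 2-thienyl member) and +1.0 kcal/mol (the trifluoromethyl member); with its sign, the difference is -5.0 kcal/mol before and -5.5 kcal/mol after the change, 0.5 kcal/mol apart. Within the class (533 counted pairs from 315 reactions), 0.3 kcal/mol is the median size of a difference's change, 1.1 kcal/mol that of a reaction energy's shift; in eight pairs out of ten the change is 0.5 kcal/mol or less; of 414 pairs with a lower member in the gas phase, that member is still the lower in the conductor-like model of toluene in 395, the other one in none, and the call is too close in 19; this pair is part of that count. For a pair of the class that was not counted, the difference in the conductor-like model of toluene can be put equal to the one in the gas phase, a rule that is off by 0.5 kcal/mol or less eight times out of ten; the ranking is kept in 395 of 414 ranked pairs; one reaction energy alone shifts by 1.1 kcal/mol in the median, at least double the 0.3 kcal/mol of a difference; agreement between the two settings is counted; the accuracy of the continuum model is a separate matter. In this pair the difference changes by 0.5 kcal/mol, within the rule's 0.5 kcal/mol; in the gas phase as in the conductor-like model of toluene, the lower reaction energy belongs to the trifluoromethyl member.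

How often such an estimate holds was counted on some computed cases of the class; for further cases it may hold less often.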